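Reading the step as drawn, `COC(=O)[C:7]1=[CH:8][C@@H:1]2[C:4](=O)[O:9][C@H:6]1[CH:2]=[C:10]2CO>>COC(=O)[c:7]1[cH:8][cH:1][c:10](CO)[cH:2][cH:6]1.O=[C:4]=[O:9]`, I look for what sits on or next to the reacting atoms. The step drawn here, read from left to right, is a retro-Diels-Alder loss of carbon dioxide from the bicyclic adduct of a 2-pyrone and an alkyne.

The adduct is built on a six-membered carbon ring, with C1, C8, C7, C6, C2 and C10 in that order around it. C1 and C6 stand across that ring from each other, and a lactone bridge links them: C1 is bonded to the carbonyl carbon C4, C4 to the oxygen O9, and O9 to C6. Two carbon-carbon double bonds complete the skeleton, one between C7 and C8, the other between C2 and C10.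

Now the groups. C1 and C6 each carry one hydrogen and no other substituent. The methyl ester sits on C7, a direct neighbour of C6. The hydroxymethyl group sits on C10, a direct neighbour of C1. C8 and C2 carry hydrogen alone. Each substituent therefore stands on a double-bond carbon beside one end of the bridge: the ester at the end held through oxygen, the hydroxymethyl group at the end held through the carbonyl carbon. C4 carries nothing beyond its carbonyl oxygen and O9.

Next, the bonds. Two bonds break, C1-C4 and C6-O9, and no new bond forms between atoms that were apart. The bridge leaves as carbon dioxide, `O=[C:4]=[O:9]`, and O9-C4 rises to a double bond in that molecule. The six ring carbons stay joined in their ring, which ends up as a benzene ring. C1-C8, C1-C10, C7-C6 and C6-C2, drawn single in the adduct, gain double-bond character. C8-C7 and C10-C2, drawn double in the adduct, become bonds of the benzene ring. The product, `COC(=O)[c:7]1[cH:8][cH:1][c:10](CO)[cH:2][cH:6]1`, is a methyl benzoate with the hydroxymethyl group across the ring from the ester, on C10 and C7 as before. C1 and C6, stereocentres in the adduct, end as plain ring carbons, each with its hydrogen.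

At B3LYP-D3(BJ)/def2-SVP in the gas phase: electronic energies, counted from the minimum at the reactant end of the path; a bond's progress is the share made of its change in Wiberg bond order between the path's two ends. 13.4 kcal/mol up to the saddle point, -54.1 kcal/mol from end to end of the path. The saddle point has C1-C4 at 1.75 Å (bond order 0.64) and C6-O9 at 1.92 Å (bond order 0.46). At the saddle point the two breaking bonds have come 38% of their way on the mean; its class, 372 steps computed alike, has a median of 39%, with eight of ten from 36% to 41%: this step lies inside that span. Halved at the median of their reaction energies, -53.4 kcal/mol, these steps show a median of 39% at the saddle points of the more downhill half and of 39% in the other half: within a point of each other: in this class the two halves do not part; this step is of the more downhill half. Three classes computed alike, in the order of their median reaction energies, each with that median and with the median of how far the bonds have come at its saddle points: this step's class, 372 steps: -53.4 kcal/mol, 39%; a four-electron ring opening of a 2H-oxete, 237 steps: -27.4 kcal/mol, 49%; a [1,7]-sigmatropic hydrogen shift, 381 steps: -0.7 kcal/mol, 50%. In 0 of every 100 steps of this step's class the bond that stands in C1-C4's place is further along at the saddle point than the one in C6-O9's, in 83 the other way round; in 17 the two are level or no call can be made; in this step C6-O9 is the further along. Within 3 points of the median of this step's class: there lie eight of ten or more of its steps, and so much a next step of the class has to allow for.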